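A: Look at the drawn structures. In `C[N:7](CC#N)[CH3:6]` the nitrogen N7 bears a methyl group, a cyanomethyl arm and the methyl carbon C6 that holds H6. In `N#CC[NH:7][CH3:6]` the place of that methyl group on N7 is taken by a hydrogen.

B: The varied group sits on a reacting atom, then. Which bonds change?

A: C6-H6 breaks and N7-H6 forms, across a ring of three atoms. The drawn product has a formal positive charge on N7 and a formal negative charge on C6.

B: What would one expect from that alone?

A: The forecaster reasoned that a methyl group on nitrogen would spread the developing positive charge. It expected that help to be felt already at the saddle point. The forecaster thought a weaker hold on the negative carbon would count against the methyl member, but it judged that this cost should be the smaller effect. The cyanomethyl arm was expected to make no distinction.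

B: Then the energies. What is the convention?

A: A word on that: unless something else is named, an energy here is an electronic energy at ωB97M-V/def2-TZVP on geometries from B3LYP-D3(BJ)/def2-SVP in the gas phase, and a barrier is counted from the minimum at the reactant end of the path. At this level the barrier of the methyl member lies 2.8 kcal/mol below that of the hydrogen member.

B: And the direction that was guessed?

A: On the direction, the forecast that the methyl member would have the lower barrier holds: the barrier for the hydrogen member, 85.1 kcal/mol, is higher than that for the methyl member, 82.3 kcal/mol. On the size, the forecast of 2.0 kcal/mol for the gap by which the methyl member would lie below the other came out 0.8 kcal/mol too small, which counts as a hit.

B: Now the transition states. How are bond orders and charges defined?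

A: Here by bond order is meant the Wiberg bond order in the IAO basis, by charge the IAO charge, at B3LYP-D3(BJ)/def2-SVP. The calculation finds that the transition state is late in both members, and that the two members are about the same in the share of its change in bond order that N7-H6 has made, the share of its change in bond order that C6-H6 has made, the charge on C6 and the charge on H6, all at the transition state.

B: The change was made on N7. What charge does that atom carry at the saddle point?

A: At this level the charge on N7 at the transition state of the methyl member, -0.17 e, is more positive than that at the transition state of the hydrogen member, -0.31 e.

B: What comes with the lower barrier in this pair?

A: In this pair the lower barrier in electronic energy above the minimum at the reactant end of the path at ωB97M-V/def2-TZVP//B3LYP-D3(BJ)/def2-SVP in the gas phase goes with the more positive charge on N7 at the transition state.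

B: Now the reaction energies.

A: In this pair the lower barrier goes with the lower reaction energy between the minima at the two ends of the path.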